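What can be read off `C/[CH:3]=[CH:8]/[CH2:1][O:6]/[CH:5]=[CH:7]\C1CCCC1` before anything is calculated? C3 carries a methyl group and sits in a double bond to C8. C7 carries a cyclopentyl ring and sits in a double bond to C5. Between these two double bonds lies a chain: C8 is joined to the methylene carbon C1, C1 to the oxygen O6, and O6 to C5. The double bond C8-C3 is drawn trans, and the double bond C7-C5 is drawn cis.

Which bonds have to change? C7-C3 forms and O6-C1 breaks. C5-O6 rises to a double bond and C1-C8 rises to a double bond, while C7-C5 and C8-C3 each drop to a single bond. This list is the same on both paths. Where, then, is the fork? It lies in the shape of the ring of six atoms that the reacting atoms form at the transition state: a boat on one path, a chair on the other. The boat path ends in `[CH2:1]=[CH:8][C@H:3](C)[C@H:7]([CH:5]=[O:6])C1CCCC1` and the chair path in `[CH2:1]=[CH:8][C@H:3](C)[C@@H:7]([CH:5]=[O:6])C1CCCC1`, two structures that differ in the drawn configuration at C7.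

What should the two shapes do to the barrier, with no number in hand? The forecaster reasoned that neither substituent would force the boat. It reasoned that a chair would let the forming bonds stagger, and that a boat would impose eclipsing. The forecaster mistakenly thought that the cyclopentyl group on C7 would be pushed toward the methyl group on C3 in the boat, and that this contact would raise the energy; with one double bond trans and the other cis, a boat lines each group up with a hydrogen instead. The forecaster argued that the cis double bond would put the cyclopentyl group in a pseudoaxial position in the chair, and that this would trim the margin. The forecaster expected that the chair path would have the lower barrier, and that the gap would be a typical one, somewhat reduced.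

Energies are given in electronic energy at ωB97M-V/def2-TZVP//B3LYP-D3(BJ)/def2-SVP in the gas phase, unless something else is named, and a barrier is counted from the reactant at its lowest located minimum. On the shape of the transition state, the blind forecast that the chair path would have the lower barrier holds: the barrier in electronic energy above the reactant at its lowest located minimum at ωB97M-V/def2-TZVP//B3LYP-D3(BJ)/def2-SVP in the gas phase on the chair path, 32.9 kcal/mol, is lower than that on the boat path, 36.3 kcal/mol. The blind forecast of 4.5 kcal/mol for the gap by which the chair path would lie below the other, both barriers taken in electronic energy above the reactant at its lowest located minimum at ωB97M-V/def2-TZVP//B3LYP-D3(BJ)/def2-SVP in the gas phase, came out 1.1 kcal/mol too large, which counts as a hit. Between the two paths, the barrier in electronic energy above the reactant at its lowest located minimum at ωB97M-V/def2-TZVP//B3LYP-D3(BJ)/def2-SVP in the gas phase of the chair path lies 3.4 kcal/mol below that of the boat path, and the chair path is favoured over the boat path, of the paths computed.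

What do the two saddle points have in common? Bond orders are Wiberg bond orders in the IAO basis and charges are IAO charges, at B3LYP-D3(BJ)/def2-SVP. The transition state is central in both paths. And the atoms at the ends of the two bonds that form and break? The two paths are about the same in the charge on C7, the charge on O6, the charge on C1 and the charge on C3, all at the transition state.

Where, then, do the two structures part? Take the new bond, and ask how far apart its two ends stand. C7-C3 at the boat transition state, 2.52 Å, is longer than that bond at the chair transition state, 2.46 Å. Then the carbon-oxygen bond: O6-C1 at the boat transition state, 2.06 Å, is longer than that bond at the chair transition state, 2.01 Å. What is the balance between these two within each structure? At the boat transition state, O6-C1 is further along than C7-C3, and O6-C1 is further along than C7-C3 at the chair transition state.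

Do the two ends of the paths differ as well? The reaction energy in electronic energy between the separate, relaxed molecules of the two sides at ωB97M-V/def2-TZVP//B3LYP-D3(BJ)/def2-SVP in the gas phase on the boat path, -15.5 kcal/mol, and that on the chair path, -15.6 kcal/mol, are about the same. How much hangs on the energy method? The barrier in electronic energy above the reactant at its lowest located minimum at B3LYP-D3(BJ)/def2-SVP in the gas phase on the boat path, 29.5 kcal/mol, is higher than that on the chair path, 26.6 kcal/mol.

Does the C7-C3 distance at the transition state go along with the barrier in this pair?

In this pair the lower barrier in electronic energy above the reactant at its lowest located minimum at ωB97M-V/def2-TZVP//B3LYP-D3(BJ)/def2-SVP in the gas phase goes with the shorter C7-C3 distance at the transition state.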